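The bonds to be made and broken can be read from the labelled reaction `C[Se@@:8](=[O:7])[CH2:6]/[CH:1]=[CH:3]/c1cccc(Cl)c1>>C[Se:8][O:7][C@H:3](c1cccc(Cl)c1)[CH:1]=[CH2:6]`: C3-O7 forms and C6-Se8 breaks. The step drawn here, read from left to right, is a [2,3]-sigmatropic rearrangement of an allylic sulfoxide or selenoxide (the Mislow-Evans type). The reactant is a neutral selenoxide, drawn with a double bond between Se8 and O7. Se8 carries three groups as drawn, a methyl group, O7 and the methylene carbon C6, and it is a stereocentre. C6 bears two hydrogens and links selenium to the alkene. C1 and C3 make up that alkene, each with one hydrogen, and the double bond is drawn trans, with C6 on C1 and the aryl group on C3 on opposite sides. The aryl group is a phenyl ring with a chlorine meta to C3. Neither this ring nor the methyl group on Se8 has a bond on the list of those that change. O7 bears no other group in the reactant. Three further bonds change in the same step. C1-C6 rises to a double bond, C3-C1 drops to a single bond, and Se8-O7 drops to a single bond. The atoms C3, C1, C6, Se8 and O7 form a ring of five atoms at the saddle point. In the product, O7 links C3 to Se8, and Se8 bears the methyl group and O7. C3 is a new stereocentre carrying O7, the aryl group, one hydrogen and C1, and C1 and C6 form a terminal vinyl group. Both barriers are electronic energies in the gas phase, counted from the reactant at its lowest located minimum, on geometries from B3LYP-D3(BJ)/def2-SVP. -0.8 kcal/mol: by so much this step's barrier moves from B3LYP/def2-SVP, 10.3 kcal/mol, to B3LYP-D3(BJ)/def2-SVP, 9.5 kcal/mol. Eight of ten of the 63 steps of its class computed alike show a move between -1.4 kcal/mol and 0.0 kcal/mol, with a median of -0.8 kcal/mol: this step lies inside that span. Add the class's median to a barrier at B3LYP/def2-SVP: in eight of ten or more of these steps the sum lay within 0.8 kcal/mol of the barrier at B3LYP-D3(BJ)/def2-SVP; on a next step of the class allow for as much. For this step too the sum came within the allowance: 9.5 kcal/mol, 0.0 kcal/mol from its barrier at B3LYP-D3(BJ)/def2-SVP; without the median added the miss is 0.8 kcal/mol; this step is one of the 63 steps counted. This step's barrier is better taken from ωB97M-V/def2-TZVP, which on the same geometries gives 17.9 kcal/mol.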